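Here is the step: `COC(=O)[C:1]1=[CH:4][CH:3]=[CH:5]C1.FC(F)[CH:2]=[O:8]>>COC(=O)[C@@:1]12C[C@@H:5]([CH:3]=[CH:4]1)[C@H:2](C(F)F)[O:8]2`.

Two bonds have to be made: C5-C2 and C1-O8. No bond has to break outright as drawn. C2-O8 drops to a single bond. C5-C3 drops to a single bond, and so does C4-C1. C3-C4 rises to a double bond. As drawn, from left to right, this step is a hetero-Diels-Alder reaction of a diene with a heterodienophile.

Now I look at the partners. The five-membered ring of `COC(=O)[C:1]1=[CH:4][CH:3]=[CH:5]C1` carries the ester group on C1, and the stretch that reacts runs from C1 through C4 and C3 to C5. The partner `[O:8]=[CH:2]C(F)F` brings C2, which bears the difluoromethyl group, and O8. A new ring closes through C1, C4, C3, C5, C2 and O8. The methylene carbon of the old ring stays outside the bond changes and ends up bridging C1 and C5. I can read the product from that.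

The structures leave me three questions. How high is the saddle point on the way there? How far does that height move when I keep the geometries and change the level? Where does the step land?

In the calculation, the transition state is exo, with the ester carbonyl group s-trans to the C4-C1 double bond and the reacting atoms in a ring of six atoms.

I need my convention in place before any number. Energies are given in electronic energy at ωB97M-V/def2-TZVP//B3LYP-D3(BJ)/def2-SVP in the gas phase and a barrier is counted from the separated molecules, unless something else is named. The calculation gives a barrier that comes to 17.6 kcal/mol above the separated molecules, in electronic energy at ωB97M-V/def2-TZVP//B3LYP-D3(BJ)/def2-SVP in the gas phase.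

Next I hold the geometries fixed and change only the level. Side by side, the barrier in electronic energy above the separated molecules in the gas phase, always with the saddle point and the minima on both sides as optimised at B3LYP-D3(BJ)/def2-SVP, comes to 13.6 kcal/mol at B3LYP-D3(BJ)/def2-SVP, 10.6 kcal/mol at PBE0-D3(BJ)/def2-SVP, 18.4 kcal/mol at ωB97X-D/6-311+G(d,p) and 17.6 kcal/mol at ωB97M-V/def2-TZVP.

I still have to write down each shift against the level of the geometries. With B3LYP-D3(BJ)/def2-SVP as the reference, PBE0-D3(BJ)/def2-SVP//B3LYP-D3(BJ)/def2-SVP gives a barrier, counted from the separated molecules, that is 3.0 kcal/mol lower, in electronic energy in the gas phase. With B3LYP-D3(BJ)/def2-SVP as the reference, ωB97X-D/6-311+G(d,p)//B3LYP-D3(BJ)/def2-SVP gives a barrier, counted from the separated molecules, that is 4.8 kcal/mol higher, in electronic energy in the gas phase.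

That settles the second question, and I turn to where the step leads. The path has a reaction energy of -2.9 kcal/mol between the minima at the two ends of the path, in electronic energy at B3LYP-D3(BJ)/def2-SVP in the gas phase. The step has a reaction energy of -8.8 kcal/mol between the minima at the two ends of the path, in electronic energy at ωB97M-V/def2-TZVP//B3LYP-D3(BJ)/def2-SVP in the gas phase.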